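I start at the far end of `c1ccc2ncc(-c3ccc4cc[cH:4][c:6]([NH:1][C:5](=[O:2])[CH3:3])c4n3)cc2c1`, molecule A. A quinoline ring system carries a second quinoline on its pyridine ring. I walk across that second ring system to C6, a ring carbon beside the fusion carbon that bears the ring nitrogen. N1 hangs from C6, holds H1, and bonds to C5. C5 carries O2 and the methyl carbon C3. The moving part is C5-N1. OrbMol v2 (a neural network potential) produced both energies and geometries.

Next comes `COc1ccc(-c2cn[c:13]([NH:12][C:11](=[O:9])[c:10]3ccc(F)cc3)n2C2CCCC2)cc1`, molecule B. I begin at its methoxy group, cross a benzene ring, and enter an imidazole ring. A cyclopentyl group sits on a ring nitrogen there. C13 lies between the ring nitrogens. N12 hangs from C13, holds H12, and bonds to C11. C11 carries O9 and C10, a carbon of a benzene ring with fluorine at the opposite corner. The moving part is C11-N12.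

I lay the axes side by side. Each joins a carbonyl carbon to a nitrogen that holds a hydrogen and an aromatic ring carbon. In each the step is a turn around the carbon-nitrogen bond of an N-aryl amide. At the carbonyl end, molecule A has a methyl group and molecule B has a benzene ring. At the nitrogen end, molecule A has the benzene ring of a quinoline and molecule B has the imidazole ring. The molecules differ in more than the groups beside the axis.

I follow molecule A first. The side of O2 of molecule A is held by C6 at the start and by H1 at the end. The dihedral angle O2-C5-N1-C6 of molecule A is about 0° at the start, -67° at the saddle point and about 175° at the end. The torsion O2-C5-N1-H1 of molecule A moves from about 180° through 68° at the saddle to about 15°. At the saddle point C6 and H1 of molecule A straddle the carbonyl plane and lean toward O2. Barriers start from the starting form, as gas-phase electronic energy. I read a saddle point 17.0 kcal/mol above the start for molecule A. Each barrier comes from one starting conformer only. The end of molecule A lies 5.0 kcal/mol above the start. I count 12.0 kcal/mol for the reverse step of molecule A.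

Now I check the bonds around the carbonyl. C5-N1 of molecule A reads 1.44 Å in the transition structure, against 1.37 Å at the start and 1.38 Å at the end. C5-O2 of molecule A is 1.22 Å at the start, 1.20 Å at the transition state and 1.21 Å at the end. At the saddle point C5-C3 of molecule A comes to 1.50 Å; it is 1.51 Å at the start and 1.51 Å at the end. The sum of the three bond angles at N1 of molecule A is 360° at the start, about 345° at the saddle point and 358° at the end. A turn about N1-C6 of molecule A comes with the motion. The departure from flat about N1-C6 of molecule A moves from about 0° through about 30° at the saddle to about 40°. The potential was trained to match ωB97M-V with def2-TZVPD.

Now I walk through molecule B in the same order. H12 and C13 of molecule B trade places: H12 is on the side of O9 at the start, C13 at the end. I get an 11.9 kcal/mol barrier for molecule B. End minus start of molecule B is 0.0 kcal/mol, too little to call one the lower. C11-N12 of molecule B is 1.38 Å at the start, 1.45 Å at the saddle and 1.37 Å at the end. A turn about C13-N12 of molecule B comes with the motion. A turn about C11-C10 of molecule B comes with the motion. One transition state was found per molecule, and more may exist. I put the barriers together last. The barrier of molecule A is 5.1 kcal/mol higher than that of molecule B.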